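The forecaster could see the structures, the bonds that change, the level and the medium. It could not see a barrier, a length, a bond order or a charge from the calculation.

The step as drawn is `C[BH-:3](C)[O+:6]=[CH:4]Cc1cccc(C(F)(F)F)c1>>C[B:3](C)[O:6][CH2:4]Cc1cccc(C(F)(F)F)c1`. On the left, B3 bears two methyl groups and H3, and it is bound to O6, which is double-bonded to C4. C4 carries a methylene group that leads to a benzene ring with a trifluoromethyl group. B3 bears the formal minus charge and O6 the formal plus. On the right the formal charges are gone and the former H3 sits on C4. H3-C4 forms, B3-H3 breaks, and C4-O6 drops to a single bond.

As drawn, from left to right, this step is a hydride shift from boron to carbon in the Lewis adduct of a borane and a carbonyl compound.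

What should this step cost? The forecaster reasoned that a weak boron-hydrogen bond at a formally anionic boron would be traded for a strong carbon-hydrogen bond. It judged C4 to be quite electrophilic and eager for hydride. The forecaster reasoned that the trifluoromethylphenyl group would pull electron density away through the chain. The two methyl groups on boron should make the hydride more available. A tight cyclic path for H3 should keep the barrier from being negligible. The forecaster thought the transfer would be fast all the same. From this it inferred a value for the barrier above the adduct.

What should the saddle point look like? The forecaster reasoned that so strongly exothermic a step should have a transition state resembling the reactant. The boron-hydrogen bond should be stretched only modestly, and the forming carbon-hydrogen bond should still be long. The forecaster concluded that the transition state would be early, and it guessed one length for each of the two bonds.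

How high is the barrier in the calculation? Unless something else is named, an energy here is an electronic energy with zero-point energy at ωB97M-V/def2-TZVP on geometries from B3LYP-D3(BJ)/def2-SVP in the gas phase, and a barrier is counted from the minimum at the reactant end of the path. For this step the calculation gives an 8.4 kcal/mol barrier in electronic energy with zero-point energy above the minimum at the reactant end of the path at ωB97M-V/def2-TZVP//B3LYP-D3(BJ)/def2-SVP in the gas phase. The blind forecast of 9.0 kcal/mol for the barrier in electronic energy with zero-point energy above the minimum at the reactant end of the path at ωB97M-V/def2-TZVP//B3LYP-D3(BJ)/def2-SVP in the gas phase lies 0.6 kcal/mol over the calculated value and counts as a hit.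

And where does the path end? The calculation closes it with a reaction energy of -46.1 kcal/mol in electronic energy with zero-point energy between the minima at the two ends of the path at ωB97M-V/def2-TZVP//B3LYP-D3(BJ)/def2-SVP in the gas phase.

What kind of point is the saddle? It has a single imaginary frequency of 256i cm-1. Of the stretching of the two forming and breaking bonds in the imaginary mode, H3-C4 makes up 97%. Of the stretching of the two forming and breaking bonds in the imaginary mode, B3-H3 makes up 3%.

How long is the bond that breaks? The optimised structure has B3-H3 measuring 1.23 Å at the reactant end of the path and then B3-H3 measuring 1.25 Å at the transition state. The forecast of 1.35 Å for B3-H3 is 0.10 Å longer than the calculated value and counts as a hit.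

And the bond that forms? For this distance the calculation sets H3-C4 measuring 1.10 Å at the product end of the path beside H3-C4 measuring 1.92 Å at the transition state. The forecast of 1.50 Å for H3-C4 is 0.42 Å shorter than the calculated value.

Where does the charge stand on the three atoms of the transfer? Bond orders are Wiberg bond orders in the IAO basis and charges are IAO charges, at B3LYP-D3(BJ)/def2-SVP. The computed charges include 0.08 e on B3 at the reactant end of the path and 0.17 e on B3 at the transition state. Next to these stand -0.07 e on H3 at the reactant end of the path and -0.02 e on H3 at the transition state. The third pair is 0.29 e on C4 at the reactant end of the path and 0.31 e on C4 at the transition state.

How far have the bonds come at the saddle point? The two bonds that H3 shares show a bond order of 0.10 for H3-C4 and a bond order of 0.80 for B3-H3. Around O6, the optimised structure has a bond order of 1.54 for C4-O6 and a bond order of 0.38 for B3-O6. H3-C4 has covered 10% of the way to its product bond order, and B3-H3 has covered 16% of the way to its product bond order. On average the two forming and breaking bonds stand at 13% of their change in bond order. The blind forecast that the transition state would be early holds: the transition state is early.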